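What does the drawing commit us to, and to nothing more? The reactant `C[C:7]1=[C:3](c2ccccc2F)[CH2:2][C:4](=[O:5])[CH2:6]1` has a five-membered ring. C3 carries an ortho-fluorophenyl group and C7 carries a methyl group, and these two carbons share the ring double bond. C2 is a methylene carbon next to C3, and C6 is a methylene carbon next to C7. Both methylene carbons are bonded to C4, the carbonyl carbon, and C4 bears O5. The aryl group therefore stands one atom away from C2, and the methyl group stands one atom away from C6.

What becomes of these atoms? The step as drawn is `C[C:7]1=[C:3](c2ccccc2F)[CH2:2][C:4](=[O:5])[CH2:6]1>>C[C:7]([C:3](c1ccccc1F)=[CH2:2])=[CH2:6].[C-:4]#[O+:5]`. The step drawn here, read from left to right, is a cheletropic loss of carbon monoxide from a cyclic ketone to a diene.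

Which bonds have to change can be read by comparing the two sides. C2-C4 and C6-C4 break, so C4 and O5 leave as carbon monoxide. C2-C3 and C7-C6 rise to double bonds, C3-C7 drops to a single bond, and C4-O5 rises to a triple bond. What measure tells how far each of them has come? By bond order is meant the Wiberg bond order in the IAO basis.

What could be said from the structures alone, with no number in hand? The forecaster reasoned that nothing else would rearrange, so that the path would run in a single stage through one transition state. The forecaster argued that the methylene ends would take on partial radical or allylic character as their bonds stretched. The aryl group at C3 was thought to delocalize developing electron density at C2 better than the methyl group at C7 could for C6, a mistaken premise, since the aryl group sits on the middle carbon of the C2-C3-C7 allyl unit, where it cannot delocalize density from C2. From that premise the forecaster expected C2-C4 to lengthen ahead of C6-C4. Two carbon-carbon single bonds would have to break, and the forecaster judged that the forming diene and the carbon-oxygen triple bond would repay that only in part. The forecaster thought that the aryl and methyl groups would lower the barrier somewhat, and it reasoned from there to a figure for the climb. The forecaster pictured two bonds substantially broken and the diene unfinished at the transition state, which should then sit near the middle of the path.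

Each of these claims needs its own test, and each test needs an energy scale. What follows is electronic energy at B3LYP-D3(BJ)/def2-SVP in the gas phase wherever nothing else is named, with each barrier counted from the minimum at the reactant end of the path.

The bonds to watch are the two that join C4 to the methylene ends. What lengths do they have near the start of the stretch in which they change? In the calculation, at 4% of the stretch of the path in which the bonds change the electronic energy at B3LYP-D3(BJ)/def2-SVP in the gas phase is 20.8 kcal/mol above the minimum at the reactant end of the path, with C2-C4 at 1.58 Å (bond order 0.92), C6-C4 at 1.64 Å (0.89).

Next comes the saddle point. Where on the stretch does it lie? The transition state comes at 51% of the stretch of the path in which the bonds change. For the position of that point, the blind forecast that the transition state would be central holds: judged by how far the bond changes have come, the transition state is central.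

Could something else hide on the way, a second saddle point or an intermediate? How many stages does the path have? The forecast that the path would run in one stage holds: the path has a single stage.

How high is the saddle point, counted from the reactant minimum? The climb comes out as a barrier in electronic energy above the minimum at the reactant end of the path at B3LYP-D3(BJ)/def2-SVP in the gas phase that comes to 55.6 kcal/mol. Beside it stands a barrier in electronic energy above the minimum at the reactant end of the path at ωB97M-V/def2-TZVP//B3LYP-D3(BJ)/def2-SVP in the gas phase that comes to 57.7 kcal/mol. The blind forecast of 45.0 kcal/mol for the barrier in electronic energy above the minimum at the reactant end of the path at B3LYP-D3(BJ)/def2-SVP in the gas phase was 10.6 kcal/mol too low.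

That leaves the two breaking bonds, taken apart from each other. Do they change together or one after the other? Each has its own midpoint to ask about. C2-C4 reaches half of its change at 48% of the stretch of the path in which the bonds change, and C6-C4 reaches half of its change at 45% of that stretch. And what of the saddle point itself? At the transition state, C6-C4 and C2-C4 are about equally far along. As to the sequence, the blind forecast that C2-C4 would change before C6-C4 along the path has the numbers leaning against it: they put C6-C4 slightly ahead, though not by enough on every measure for a firm call.

The same two bond lengths are the next thing to look at, now at the top of the climb. At 51% of the stretch of the path in which the bonds change the electronic energy at B3LYP-D3(BJ)/def2-SVP in the gas phase is 55.6 kcal/mol above the minimum at the reactant end of the path, with C2-C4 at 2.07 Å (bond order 0.43), C6-C4 at 2.15 Å (0.39). These lengths go against the guess that C2-C4 would lengthen ahead of C6-C4.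

The point at 51% of that stretch is not the path's end: its energy stands 24.3 kcal/mol above the minimum at the product end of the path. The calculation gives a reaction energy of 31.3 kcal/mol in electronic energy between the minima at the two ends of the path at B3LYP-D3(BJ)/def2-SVP in the gas phase. With the geometries unchanged, a better level, ωB97M-V/def2-TZVP, gives this step a reaction energy of +26.4 kcal/mol.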